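The bonds to be made and broken are read off the drawn reaction, `N#Cc1ccc([N:2]=[N+:5]=[N-:6])cc1.CS(=O)(=O)[C:9](C)=[CH2:3]>>CS(=O)(=O)[C@:9]1(C)[N:2](c2ccc(C#N)cc2)[N:5]=[N:6][CH2:3]1`. N2-C9 and N6-C3 form; these are the two new bonds. As drawn, N2-N5 drops to a single bond and C9-C3 drops to a single bond, and no atom leaves either molecule. As drawn, from left to right, this step is a 1,3-dipolar cycloaddition of an azide to an alkene. N2 is the azide nitrogen that carries the benzene ring with the cyano group in the para position. C9 bears the methyl group and the methylsulfonyl group, and C3 is the methylene end of the alkene. The product contains a ring of five atoms: N2, N5, N6, C3 and C9.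

The saddle point, where the reacting atoms form a ring of five atoms, and the minima on both sides were optimised at B3LYP-D3(BJ)/def2-SVP in the gas phase. Every other level is a single point on those geometries. How high is the barrier at the level of the optimisation? What does each of the other levels do to that number? And what becomes of the reaction energy? Here the level is B3LYP-D3(BJ)/def2-SVP in the gas phase, energies are told in electronic energy and a barrier is measured from the separated molecules, save where something else is named.

The shifts come before the barriers themselves. The first single point keeps the basis set of the optimisation, and with B3LYP-D3(BJ)/def2-SVP as the reference, ωB97X-D/def2-SVP//B3LYP-D3(BJ)/def2-SVP gives a barrier, counted from the separated molecules, that is 5.5 kcal/mol higher, in electronic energy in the gas phase. Next the basis set alone is exchanged, and with B3LYP-D3(BJ)/def2-SVP as the reference, ωB97X-D/6-311+G(d,p)//B3LYP-D3(BJ)/def2-SVP gives a barrier, counted from the separated molecules, that is 7.9 kcal/mol higher, in electronic energy in the gas phase. That second basis set stays while another functional comes in, and with B3LYP-D3(BJ)/def2-SVP as the reference, M06-2X/6-311+G(d,p)//B3LYP-D3(BJ)/def2-SVP gives a barrier, counted from the separated molecules, that is 6.6 kcal/mol higher, in electronic energy in the gas phase. Two levels remain, and they share a third basis set. For the first of the two, with B3LYP-D3(BJ)/def2-SVP as the reference, PBE0-D3(BJ)/def2-TZVP//B3LYP-D3(BJ)/def2-SVP gives a barrier, counted from the separated molecules, that is 5.7 kcal/mol higher, in electronic energy in the gas phase. For the second, with B3LYP-D3(BJ)/def2-SVP as the reference, ωB97M-V/def2-TZVP//B3LYP-D3(BJ)/def2-SVP gives a barrier, counted from the separated molecules, that is 8.3 kcal/mol higher, in electronic energy in the gas phase.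

Now the heights themselves, in the same order of levels. The starting value from the calculation is a 9.7 kcal/mol barrier in electronic energy above the separated molecules at B3LYP-D3(BJ)/def2-SVP in the gas phase. The first single point yields a 15.2 kcal/mol barrier in electronic energy above the separated molecules at ωB97X-D/def2-SVP//B3LYP-D3(BJ)/def2-SVP in the gas phase. The exchange of basis set brings a 17.6 kcal/mol barrier in electronic energy above the separated molecules at ωB97X-D/6-311+G(d,p)//B3LYP-D3(BJ)/def2-SVP in the gas phase. The other functional on that basis set gives a 16.3 kcal/mol barrier in electronic energy above the separated molecules at M06-2X/6-311+G(d,p)//B3LYP-D3(BJ)/def2-SVP in the gas phase. The pair that shares the third basis set has a 15.4 kcal/mol barrier in electronic energy above the separated molecules at PBE0-D3(BJ)/def2-TZVP//B3LYP-D3(BJ)/def2-SVP in the gas phase and an 18.0 kcal/mol barrier in electronic energy above the separated molecules at ωB97M-V/def2-TZVP//B3LYP-D3(BJ)/def2-SVP in the gas phase.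

The reaction energies form a second series, again in the same order. The level of the optimisation yields a reaction energy of -32.4 kcal/mol in electronic energy between the separate, relaxed molecules of the two sides at B3LYP-D3(BJ)/def2-SVP in the gas phase. The single points start with a reaction energy of -37.6 kcal/mol in electronic energy between the separate, relaxed molecules of the two sides at ωB97X-D/def2-SVP//B3LYP-D3(BJ)/def2-SVP in the gas phase and continue with a reaction energy of -33.1 kcal/mol in electronic energy between the separate, relaxed molecules of the two sides at ωB97X-D/6-311+G(d,p)//B3LYP-D3(BJ)/def2-SVP in the gas phase. Next comes a reaction energy of -32.9 kcal/mol in electronic energy between the separate, relaxed molecules of the two sides at M06-2X/6-311+G(d,p)//B3LYP-D3(BJ)/def2-SVP in the gas phase. The series closes with a reaction energy of -30.0 kcal/mol in electronic energy between the separate, relaxed molecules of the two sides at PBE0-D3(BJ)/def2-TZVP//B3LYP-D3(BJ)/def2-SVP in the gas phase and a reaction energy of -30.1 kcal/mol in electronic energy between the separate, relaxed molecules of the two sides at ωB97M-V/def2-TZVP//B3LYP-D3(BJ)/def2-SVP in the gas phase.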